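The forecaster had before it only the drawn structures, the list of bonds that change, the level of theory and the medium; no energy, no length and no bond order of the calculation was available to it. The reactant `N[CH:6]([CH:4]=O)[C:8](=O)[OH:5]` carries three groups on C6: an amino group, an aldehyde group whose carbon is C4, and a carboxylic acid group whose carbon is C8 and whose hydroxyl oxygen is O5. The products are `N[CH:6]=[C:8]=O` and `O=[CH:4][OH:5]`. To get from one side to the other, C6-C4 breaks, C8-O5 breaks and C4-O5 forms, while C6-C8 rises to a double bond. The hydroxyl group thus passes from C8 to C4 and leaves with the aldehyde carbon. The reacting atoms C6, C4, O5 and C8 make up a ring of four atoms.

From this ring the forecaster reasoned toward the barrier. It argued that a transfer through four centres with no migrating hydrogen should be geometrically and electronically unfavourable, so the climb should be a high one. The forecaster thought that the substituents would give some relief. The amino group on C6 was expected to support the developing cumulated system and any negative charge that might gather on C6 as C6-C4 stretches, but this premise is probably mistaken: an amino group is a π donor that tends to destabilise a ketene and gives such a charge at most slight inductive help. The aldehyde carbon C4 was expected to accept the incoming O5 readily. On the look of the saddle point, the forecaster judged that the two products would be less stable than the intact reactant, so it expected a transition state that lies late. The two breaking bonds should then be well extended there, in the forecaster's view.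

The geometry comes before the energies. The calculation locates a saddle point with a single imaginary frequency of 515i cm-1, and the path has a single stage. At that point it gives lengths of 1.70 Å for C4-O5 and 2.20 Å for C6-C4 and 1.64 Å for C8-O5 at the transition state. For reference, the calculation places C6-C4 at 1.53 Å at the reactant end of the path and C8-O5 at 1.33 Å.

How far each bond has changed is a matter of bond orders, and by bond order is meant the Wiberg bond order in the IAO basis, by charge the IAO charge. The calculation gives a C6-C4 bond order of 0.32 at the transition state and a C8-O5 bond order of 0.58. The new bond shows a C4-O5 bond order of 0.54, and the bond between the alpha carbon and the carboxyl carbon shows a C6-C8 bond order of 1.25. As a measure over the whole ring, on average the three forming and breaking bonds stand at 54% of their change in bond order. The charges speak to the negative charge on the alpha carbon: the calculation gives C6 with a charge of -0.12 e at the reactant end of the path and C6 with a charge of -0.25 e at the transition state.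

The question of the height remains. A convention applies to it: unless something else is named, an energy here is an electronic energy at B3LYP-D3(BJ)/def2-SVP in the gas phase, and a barrier is counted from the minimum at the reactant end of the path. According to the calculation, on this one geometry the barrier in electronic energy above the minimum at the reactant end of the path in the gas phase comes to 67.7 kcal/mol at M06-2X/def2-TZVP, 67.6 kcal/mol at ωB97M-V/def2-TZVP and 65.3 kcal/mol at B3LYP-D3(BJ)/def2-SVP. The far end of the path is described by a reaction energy of 19.4 kcal/mol in electronic energy between the minima at the two ends of the path at B3LYP-D3(BJ)/def2-SVP in the gas phase.

The guesses can now be taken one at a time. On the height of the climb, the blind forecast of 58.0 kcal/mol for the barrier in electronic energy above the minimum at the reactant end of the path at B3LYP-D3(BJ)/def2-SVP in the gas phase came out 7.3 kcal/mol too low. On the carbon-carbon bond of the ring, the blind forecast of 2.15 Å for C6-C4 at the transition state came out 0.05 Å too short, which counts as a hit. On the carbon-oxygen bond of the acid group, the forecast of 1.95 Å for C8-O5 came out 0.31 Å too long. On the place of the saddle point along the path, the blind forecast that the transition state would be late does not hold: the transition state is central.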